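`C=C/[CH:1]=[N+:9](/C)[O-:6].CC(C)[C:4]#[C:2]C`

Trust only what the drawing shows. C1 carries a vinyl group and one hydrogen, and a double bond joins it to N9. N9 carries a methyl group and the formal positive charge. O6 is bonded to N9 and carries the formal negative charge. The other partner has a triple bond between C2 and C4, with a methyl group on C2 and an isopropyl group on C4. With its labels, the step is `C=C/[CH:1]=[N+:9](/C)[O-:6].CC(C)[C:4]#[C:2]C>>C=C[C@H:1]1[N:9](C)[O:6][C:4](C(C)C)=[C:2]1C`. As drawn, from left to right, this step is a 1,3-dipolar cycloaddition of a nitrone to an alkyne.

Now check the drawing atom by atom. On the right of the arrow, C1 is bonded to C2 and O6 is bonded to C4: two bonds form, C1-C2 and O6-C4. C1-N9 drops to a single bond. C2-C4 is drawn triple on the left of the arrow and double on the right. N9 and O6 carry no formal charge on the right. The vinyl group stays on C1, the methyl group on C2 and the isopropyl group on C4. The product as drawn holds a ring of five atoms. Its members are C1, N9, O6, C4 and C2.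

The drawing ends there, and the calculation takes over. Its terms come first. The setting, unless another is named: electronic energy, B3LYP-D3(BJ)/def2-SVP, the gas phase, with a barrier measured from the complex of the two partners. The bond orders are of Wiberg's kind, in the IAO basis.

The drawing gives two ends and leaves the middle open. Where does the transition state lie? The transition state comes at 43% of the stretch of the path in which the bonds change.

Take the two forming bonds next. How far have they come at that point? Early or late is judged here by the bond orders: on average the two forming bonds have come 33% of their way at the transition state (early under 40%, late over 60%), which makes it early; the place on the way, in per cent of the stretch, is a second measure.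

An average is one number for two bonds. What separates C1 from C2, and O6 from C4, at the transition state? Once 43% of the stretch of the path in which the bonds change lies behind, the electronic energy at B3LYP-D3(BJ)/def2-SVP in the gas phase has come to 19.0 kcal/mol above the complex of the two partners; C1-C2 measures 2.22 Å (bond order 0.32), O6-C4 measures 2.06 Å (0.34).

How high is that summit when two methods are asked? In the calculation the climb is a 19.0 kcal/mol barrier above the complex of the two partners, in electronic energy at B3LYP-D3(BJ)/def2-SVP in the gas phase. Beside it stands a 21.0 kcal/mol barrier above the complex of the two partners, in electronic energy at ωB97M-V/def2-TZVP//B3LYP-D3(BJ)/def2-SVP in the gas phase.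

The path runs in one stage.

Then C1-C2 and O6-C4 once more. What do they measure further along the path? Once 99% of the stretch of the path in which the bonds change lies behind, the electronic energy at B3LYP-D3(BJ)/def2-SVP in the gas phase has come to 21.5 kcal/mol below the complex of the two partners; C1-C2 measures 1.57 Å (bond order 0.93), O6-C4 measures 1.46 Å (0.95).

In the calculation, at 99% of that stretch the path is not yet at its end: the energy there lies 10.3 kcal/mol above the minimum at the product end of the path. The computed step carries a reaction energy of -31.8 kcal/mol between the minima at the two ends of the path, in electronic energy at B3LYP-D3(BJ)/def2-SVP in the gas phase.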